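Which bonds change in `Fc1c(F)c(F)c(-c2cccc[n:4]2)c(F)c1F.[CH2:6]1[O:5][O:2]1>>Fc1c(F)c(F)c(-c2cccc[n+:4]2[O-:5])c(F)c1F.[CH2:6]=[O:2]`, and what should I allow for on the barrier of a next step of this kind?

Start with three bonds: N4-O5 has to form, and O5-O2 and O5-C6 have to break. As drawn, from left to right, this step is an oxidation of a pyridine at nitrogen to its N-oxide by a dioxirane. The pyridine is a six-membered ring with one nitrogen, N4, which is bonded to two ring carbons. One of those carbons bears a hydrogen, and the other bears a pentafluorophenyl ring through a single carbon-carbon bond. That aryl ring has fluorine on each of its five remaining carbons, including the two carbons flanking the point of attachment. The dioxirane is a three-membered ring of C6, O5 and O2, with the two oxygens bonded to each other and each bonded to C6, a methylene carbon with two hydrogens. Both reactants are drawn without formal charges. O5 is the atom that passes to N4, and it gives up both of its ring bonds to do so. The product side has two molecules. In the oxidised pyridine, N4 bears O5 through the new bond, with a formal positive charge on N4 and a formal negative charge on O5. O2 and C6 leave as formaldehyde, in which O2-C6 rises to a double bond.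

Both barriers are electronic energies in the gas phase, counted from the separated molecules, on geometries from B3LYP-D3(BJ)/def2-SVP. -3.9 kcal/mol: by so much this step's barrier moves from M06-2X/def2-TZVP, 25.3 kcal/mol, to ωB97M-V/def2-TZVP, 21.4 kcal/mol. The median move among 33 steps of its class computed alike is -3.4 kcal/mol; between -3.6 kcal/mol and -3.2 kcal/mol fall eight of ten moves: this step lies under the lower end of that span. With the median of the class added, the barrier at M06-2X/def2-TZVP met the one at ωB97M-V/def2-TZVP within 0.2 kcal/mol in eight of ten or more of the counted steps; the same sum and allowance serve for a next step computed alike. By themselves this step's two barriers differ by 3.9 kcal/mol; with the median added the sum reads 21.9 kcal/mol and misses by 0.5 kcal/mol: outside the allowance. This step belongs to the 33 steps counted.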